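`[CoH:1]<-1(<-[P:2](c2ccccc2)(C)C)(<-[CH:4](=[CH2:5]1)CN(C(=O)C(C)C)c1occ(n1)C)(<-[C-]#[O+])<-[C-]#[O+]`

A: On both sides of the step, Co1 stays bonded to P2, and C4 carries the same amide side chain, with its isobutyryl group and methyloxazole ring.

B: Here is the step. `[CoH:1]<-1(<-[P:2](c2ccccc2)(C)C)(<-[CH:4](=[CH2:5]1)CN(C(=O)C(C)C)c1occ(n1)C)(<-[C-]#[O+])<-[C-]#[O+]>>[Co:1](<-[C-]#[O+])([C@H:4]([CH3:5])CN(c1occ(n1)C)C(=O)C(C)C)(<-[P:2](C)(c1ccccc1)C)<-[C-]#[O+]`. Arrows in the drawing mark ligand atoms that lend electrons to the metal, and neighbouring carbons with arrows are held side-on as one unit.

A: What sits on the metal in the starting form?

B: At the start Co1 carries dimethylphenylphosphine and two carbon monoxide ligands. H1 and the side-on alkene of C4 and C5 complete the set.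

A: And what does the step do to those atoms?

B: The change drawn is an insertion of an alkene into a cobalt-hydrogen bond that gives the branched alkyl. C4 ends as a secondary carbon bonded to Co1, and C5 ends as a methyl group carrying the former H1. C5-H1 forms while Co1-H1 and Co1-C5 turn into an agostic contact.

A: Does the drawing of the final form tell the whole story about C5?

B: Though it is not drawn, at the end H1 and C5 are still held by Co1, an agostic contact.

A: How are the groups around cobalt arranged as the step begins and ends?

B: At the start the alkene lies across the line from Co1 to H1, so its turn is part of the climb. On Co1, P2 starts opposite H1, and at the end it stands beside H1.

A: How was the step computed, and what was the model of the complex?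

B: The source of the energies and structures is a neural network potential named OrbMol v2; OrbMol v2 was fitted to ωB97M-V/def2-TZVPD, and a small network taught at this level on similar steps corrected both geometries and energies. All three points were computed with paired spins, as a singlet. One arrangement of the ligands was computed, and no other reactive group of the molecule was examined.

A: Did the work reach beyond this step?

B: The remaining steps of the cycle were left out.

A: Then tell me how the forecast reasoned about it.

B: The forecaster had the structures, the type of step, the method and a remark on the start, but no number. The forecaster reasoned that hydrogen migrates readily, its bonding orbital having no fixed direction, and it judged the insertion itself to be easy. It expected, however, that the alkene had to turn first, giving up some electron support from the metal, and that this cost was folded into the climb to the saddle. It judged that the strongly donating phosphine opposite H1 activated the hydride a little, while the carbonyls kept the alkene electron-poor enough to accept H1. It also reasoned that C4 had to stay on cobalt, which crowded the new secondary alkyl against the phosphine, and that the amide side chain added strain. For the end of the step, it weighed the new carbon-hydrogen and metal-alkyl bonds against the unsaturated metal left behind, and it expected an agostic contact from the new methyl group, or a weak approach by the amide oxygen, to recover part of the loss. With the branched alkyl hindered, it expected only mild exothermicity. From so small an energy change and a low barrier, it expected a fairly early but tight saddle, with H1 bridging Co1 and C5.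

A: What did the calculation find for the energies?

B: Energies are gas-phase electronic energy, measured from the starting minimum. The step takes a climb of 8.2 kcal/mol to the saddle point. The barrier comes from a single starting conformer. Counted from the start, the final form is 2.2 kcal/mol higher, and the final form then faces 6.0 kcal/mol for the reverse step. Electronic energies contain no zero-point energy, and a hydrogen moves in this step.

A: How did the forecast do on those energies?

B: The guess for the barrier, 11.0 kcal/mol, ended up 2.8 kcal/mol too high, and for end minus start the forecast stood at -3.0 kcal/mol, 5.2 kcal/mol too low.

A: And what about the geometry of the saddle point?

B: Co1-C5 is 2.06 Å in the starting form, 2.11 Å at the top of the barrier and 2.19 Å in the final form. C4-C5 passes from 1.39 Å through 1.40 Å at the top of the barrier to 1.50 Å, and Co1-C4 is 2.09 Å at the top of the barrier and 1.95 Å in the final form. The angle C4-Co1-H1 is 88° at the top of the barrier, and the angle Co1-H1-C5 is 85° at the top of the barrier. Co1-H1 runs from 1.46 Å in the starting form to 1.49 Å at the top of the barrier and to 1.73 Å in the final form. The guess for Co1-H1 in the transition structure, 1.56 Å, turned out 0.07 Å too long. C5-H1 passes from 1.63 Å at the top of the barrier to 1.17 Å in the final form. On C5-H1 at the transition state the forecaster offered 1.70 Å, which is 0.07 Å too long. Which carbon ends on cobalt was set by the drawing and not found by the calculation.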